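In `CC(C)O[C:10]1=[C:7](Cl)[C:6](=[O:3])[C:8](=[O:1])[O:5]1>>CC(C)O[C:10]([C:7](Cl)=[C:6]=[O:3])=[O:5].[C-:8]#[O+:1]` the bonds that have to break are O5-C8 and C8-C6. The step drawn here, read from left to right, is a loss of carbon monoxide from a furan-2,3-dione to an alpha-oxoketene.

The reactant is a five-membered ring of O5, C10, C7, C6 and C8, with the ring's double bond between C10 and C7. C7 carries a chlorine atom, and C10 carries an isopropoxy group through its oxygen. C6 and C8 are neighbouring carbonyl carbons, holding O3 and O1, and C8 is also bonded to the ring oxygen O5. Breaking O5-C8 and C8-C6 takes C8 out of the ring with O1 still attached. That pair leaves as carbon monoxide, drawn with a triple bond, a negative formal charge on C8 and a positive one on O1. As drawn, no two atoms that were apart have to be joined. What remains is an open chain. O5-C10 rises to a double bond, giving an ester group at C10. C7-C10 drops to a single bond. C6-C7 rises to a double bond, which puts C7, C6 and O3 in a row as the ketene unit.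

Barriers are told in electronic energy, at B3LYP-D3(BJ)/def2-SVP; the geometries are those optimised in the gas phase, and a solvent model enters by single-point energies on them; a barrier is counted from the reactant at its lowest located minimum. The barrier of this step is 21.1 kcal/mol in the gas phase, 25.2 kcal/mol in a conductor-like polarizable continuum model of acetonitrile: the change of medium shifts the barrier by +4.1 kcal/mol. Across the 368 steps counted in this class, the same change of medium shifts the barrier by +3.1 kcal/mol in the median, and by +1.8 kcal/mol to +3.7 kcal/mol in eight of ten; this step belongs to those counted and lies above that span. Should a further step of the class come up, the barrier in the conductor-like model of acetonitrile is estimated as the one in the gas phase plus 3.1 kcal/mol; the margin on that is 1.3 kcal/mol, the span's greatest distance from the median; no error of a continuum model is in that margin, only the spread of the shift. Carried out on this step, the rule gives 21.1 kcal/mol plus 3.1 kcal/mol, that is 24.2 kcal/mol; in the conductor-like model of acetonitrile the calculation finds 25.2 kcal/mol; the two lie 1.0 kcal/mol apart, inside the margin; the barrier in the gas phase, left as it is, lies 4.1 kcal/mol from the value computed in the conductor-like model of acetonitrile; a step past the span's end nearer the median may still be inside the margin, which goes by the longer side.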